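Groups on the reacting atoms, straight off the drawing: `C=[CH2:6].C[N:3](C)[C:1](=O)O>>C=[CH:6][N:3](C)C.O=[CH:1]O`. Sorted by what happens to the bonds, this step stands with steps that start from two molecules, from a public data set, recomputed at one level, in which likewise a carbon-hydrogen bond forms, a carbon-nitrogen bond forms, a carbon-hydrogen bond breaks and a carbon-nitrogen bond breaks. The class takes in which changing bonds share an atom and leaves out all else in a structure; in size the members go up to 9 non-hydrogen atoms.

One molecule is ethene. C6 is one of its two carbons: it bears H6 and another hydrogen, and its double bond runs to a methylene end that carries no label. The other molecule is dimethylcarbamic acid. N3 bears two methyl groups and has no hydrogen. C1 is bonded to N3 and also bears a carbonyl oxygen and a hydroxyl group, so it has no hydrogen either as drawn. No charge is drawn on any atom of either molecule.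

Two bonds break: C6-H6 in the ethene and N3-C1 in the acid. Two bonds form between the molecules: N3-C6 and C1-H6. At the saddle point the reacting atoms form a ring of four atoms, made up of C1, N3, C6 and H6. New in the products: C6 now bears N3 where it bore H6, which gives an enamine with the dimethylamino group on a carbon of the double bond. C1 now bears the former H6 where it bore N3, and with its carbonyl oxygen and hydroxyl group that makes formic acid.

One level throughout, B3LYP-D3(BJ)/def2-SVP, geometries and harmonic frequencies included; 298.15 K, ideal gases at 1 atm each; in this class two molecules meet at the saddle point; each barrier is taken from the separated molecules. The Gibbs free energy of activation is the electronic barrier plus the changes in zero-point energy and thermal enthalpy, plus the entropy term, which is minus the temperature times the change in entropy. This step has an electronic barrier of 81.6 kcal/mol; in free energy it stands at 93.2 kcal/mol: a correction of +11.6 kcal/mol. +13.5 kcal/mol is the entropy term by itself: where two molecules moved and turned freely, one unit does so at the saddle point, and the rest has become vibration. 60 steps counted for the class: a median correction of +11.3 kcal/mol, four in five between +8.1 kcal/mol and +12.3 kcal/mol; this step's correction lies inside that range. On a further step of the class add 11.3 kcal/mol to the electronic barrier and keep a margin of 3.2 kcal/mol: that held in at least four of five counted steps. Applied here the rule yields 92.9 kcal/mol, the calculation 93.2 kcal/mol; that leaves 0.3 kcal/mol, which is inside the margin.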